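For `Brc1ccc(-c2ccc[c:9]([N:8]=[N+:6]=[N-:1])[n:3]2)cc1>>Brc1ccc(-c2ccc[c:9]3[n:8][n:6][n:1][n:3]23)cc1`, which bonds have to be made and broken, and how much does the barrier depend on the kind of calculation?

The step drawn here, read from left to right, is an azide-tetrazole ring closure.

One bond has to be made, N3-N1, and no bond has to be broken outright. N3 is the nitrogen of the pyridine ring in the reactant, and N1 is the terminal nitrogen of the azide group. Let us walk along that group from the ring. N8 is attached to the ring at C9, N6 is the central nitrogen with a formal positive charge, and N1 at the end of the chain carries a formal negative charge. The chain N8, N6, N1 is drawn with two double bonds in a row, and C9-N8 is drawn as a single bond.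

Now look at the pyridine ring itself. C9 and N3 are neighbours in it, and N3 has its two ring bonds and no substituent. The carbon on the other side of N3 bears the para-bromophenyl group, a benzene ring with the bromine opposite the point of attachment. The three remaining ring carbons each bear a hydrogen.

In the product, N3-N1 closes a new five-membered ring of C9, N8, N6, N1 and N3, fused to the six-membered ring along the bond between C9 and N3. N3 now bears three ring bonds, C9-N8 gains double-bond character, and the drawn product carries no formal charges.

On geometries from B3LYP-D3(BJ)/def2-SVP throughout: electronic energies in the gas phase, with barriers from the reactant at its lowest located minimum.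

-0.9 kcal/mol: by so much this step's barrier moves from B3LYP-D3(BJ)/def2-SVP, 20.8 kcal/mol, to ωB97M-V/def2-TZVP, 19.9 kcal/mol.

Eight of ten of the 355 steps of its class computed alike show a move between -1.0 kcal/mol and +0.8 kcal/mol, with a median of -0.4 kcal/mol: this step lies inside that span.

Between B3LYP-D3(BJ)/def2-SVP and ωB97M-V/def2-TZVP the class's median move is small, -0.4 kcal/mol: on a next step of this class computed alike it is the allowance that counts: 1.2 kcal/mol around the barrier at B3LYP-D3(BJ)/def2-SVP with the median added, as in eight of ten or more of these steps.

This step's own sum, 20.4 kcal/mol, misses its barrier at ωB97M-V/def2-TZVP by 0.5 kcal/mol: within the allowance.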